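`C/[N+:1]([O-:7])=[CH:3]/C1CC1.C[C:6](C)=[CH:2][N+](=O)[O-]`

Two bonds have to be made, C3-C6 and O7-C2, in the reaction `C/[N+:1]([O-:7])=[CH:3]/C1CC1.C[C:6](C)=[CH:2][N+](=O)[O-]>>C[N:1]1[O:7][C@@H:2]([N+](=O)[O-])[C:6](C)(C)[C@@H:3]1C1CC1`. In the same step C3-N1 drops to a single bond and C6-C2 drops to a single bond. The atoms C3, C6, C2, N1 and O7 end up in a ring of five atoms that bears the cyclopropyl group on C3, two methyl groups on C6 and the nitro group on C2. As drawn, from left to right, this step is a 1,3-dipolar cycloaddition of a nitrone to an alkene. The saddle point discussed here has the endo shape.

How high is the barrier of that saddle point? What becomes of the number when the kind of energy changes, when the level changes on fixed structures, and when a continuum solvent surrounds the molecules?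

Unless something else is named, an energy here is an electronic energy at ωB97M-V/def2-TZVP on geometries from B3LYP-D3(BJ)/def2-SVP in the gas phase and a barrier is counted from the separated molecules. The calculation places the step at a barrier that comes to 17.5 kcal/mol above the separated molecules, in electronic energy at ωB97M-V/def2-TZVP//B3LYP-D3(BJ)/def2-SVP in the gas phase. Zero-point energy is the vibrational energy that a molecule keeps even in its lowest vibrational state, and the bare electronic energy leaves it out. With that term included, the same saddle point has a barrier that comes to 19.3 kcal/mol above the separated molecules, in electronic energy with zero-point energy at ωB97M-V/def2-TZVP//B3LYP-D3(BJ)/def2-SVP in the gas phase. Passing to enthalpy, the step shows a barrier that comes to 18.5 kcal/mol above the separated molecules, in enthalpy at ωB97M-V/def2-TZVP//B3LYP-D3(BJ)/def2-SVP in the gas phase. Free energy comes next, where the step has a barrier that comes to 34.4 kcal/mol above the separated molecules, in free energy (harmonic, 1 atm) at ωB97M-V/def2-TZVP//B3LYP-D3(BJ)/def2-SVP in the gas phase. The treatment of low modes is a further choice, and with it the step has a barrier that comes to 34.1 kcal/mol above the separated molecules, in free energy (low modes after Grimme, 1 atm) at ωB97M-V/def2-TZVP//B3LYP-D3(BJ)/def2-SVP in the gas phase. The standard state is the remaining choice: the harmonic treatment then leads to a barrier that comes to 32.5 kcal/mol above the separated molecules, in free energy (harmonic, 1 M) at ωB97M-V/def2-TZVP//B3LYP-D3(BJ)/def2-SVP in the gas phase. The low-mode treatment leads to a barrier that comes to 32.2 kcal/mol above the separated molecules, in free energy (low modes after Grimme, 1 M) at ωB97M-V/def2-TZVP//B3LYP-D3(BJ)/def2-SVP in the gas phase.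

What do other levels make of the same structures? Keeping the structures of the saddle point and of the minima on both sides as B3LYP-D3(BJ)/def2-SVP gave them, the barrier in electronic energy above the separated molecules in the gas phase is 11.2 kcal/mol at B3LYP-D3(BJ)/def2-SVP, 18.8 kcal/mol at B3LYP-D3(BJ)/def2-TZVP, 19.0 kcal/mol at M06-2X/def2-TZVP, 9.7 kcal/mol at PBE0-D3(BJ)/def2-SVP and 17.5 kcal/mol at ωB97M-V/def2-TZVP. Against the geometry's own level, and with the functional kept, going from B3LYP-D3(BJ)/def2-SVP to B3LYP-D3(BJ)/def2-TZVP//B3LYP-D3(BJ)/def2-SVP, in electronic energy in the gas phase, raises the barrier, counted from the separated molecules, by 7.6 kcal/mol. With both functional and basis set replaced, going from B3LYP-D3(BJ)/def2-SVP to M06-2X/def2-TZVP//B3LYP-D3(BJ)/def2-SVP, in electronic energy in the gas phase, raises the barrier, counted from the separated molecules, by 7.8 kcal/mol. With the basis set kept and the functional replaced, going from B3LYP-D3(BJ)/def2-SVP to PBE0-D3(BJ)/def2-SVP//B3LYP-D3(BJ)/def2-SVP, in electronic energy in the gas phase, lowers the barrier, counted from the separated molecules, by 1.5 kcal/mol.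

A continuum solvent is the final variation, with two models for each of two solvents. For one solvent, the barrier, counted from the separated molecules, rises by 3.8 kcal/mol on the way from the gas phase into a conductor-like polarizable continuum model of acetonitrile, at B3LYP-D3(BJ)/def2-SVP, in electronic energy, while the barrier, counted from the separated molecules, rises by 3.6 kcal/mol on the way from the gas phase into the SMD (solvation model based on density) continuum model of acetonitrile, at B3LYP-D3(BJ)/def2-SVP, in electronic energy. For the other, the barrier, counted from the separated molecules, rises by 2.1 kcal/mol on the way from the gas phase into a conductor-like polarizable continuum model of toluene, at B3LYP-D3(BJ)/def2-SVP, in electronic energy, while the barrier, counted from the separated molecules, rises by 3.1 kcal/mol on the way from the gas phase into the SMD (solvation model based on density) continuum model of toluene, at B3LYP-D3(BJ)/def2-SVP, in electronic energy.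

The path has a reaction energy that comes to -16.0 kcal/mol between the minima at the two ends of the path, in electronic energy at B3LYP-D3(BJ)/def2-SVP in the gas phase. The step shows a reaction energy that comes to -24.0 kcal/mol between the minima at the two ends of the path, in electronic energy at ωB97M-V/def2-TZVP//B3LYP-D3(BJ)/def2-SVP in the gas phase.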